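Put yourself in the seat of somebody who has only the two drawings. The forecaster thought at once of an alkyl group shifting from one end of a three-atom unit to the other. You can read the same thing off the structures yourself. The reactant is `C[CH:3](C)[N:7](O)[C:8](N)=[CH2:4]` and the product is `C[CH:3](C)[CH2:4]/[C:8](N)=[N:7]/O`. The isopropyl carbon C3 is bonded to the nitrogen N7 in the reactant and to the methylene carbon C4 in the product. So C3-N7 breaks and C3-C4 forms. C4-C8 drops to a single bond, and C8-N7 rises to a double bond. How many atoms take part? Four: C3, N7, C8 and C4, and at the saddle point they form a ring of four.

What did the forecaster make of that ring? The forecaster reasoned that a one-step shift of a saturated carbon over such a frame is orbitally disfavoured. It reasoned that the migrating group would therefore be only weakly bound to both ends at the transition state. The forecaster argued that a secondary carbon would carry partial radical or cationic character better than a primary one. It thought that the amino group on C8 and the hydroxyl group on N7 could spread the developing charge or spin over the three-atom unit. Even with that help, the barrier was expected to remain large.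

Where would the transition state lie? The forecaster judged that the product should be the more stable side, and it reasoned that this would pull the transition state toward the reactant. It thought that the dissociative character of the shift would work against that pull by keeping both partial bonds long. The forecaster concluded that the transition state would be central. It expected the breaking bond to be stretched and the forming bond to be the longer of the two.

Now to the calculation, geometry before energy. The saddle point shows C3-N7 at 2.26 Å and C3-C4 at 2.57 Å at the transition state. How far has each bond changed there? A word on the measure: the bond orders are of Wiberg's kind, in the IAO basis and the charges are IAO charges, at B3LYP-D3(BJ)/def2-SVP on the data set's geometries. The calculation gives C3-N7 with a bond order of 0.34 at the transition state and C3-C4 with a bond order of 0.41. Expressed as shares: C3-N7 stands at 66% of its change in bond order, and C3-C4 stands at 41% of its change in bond order. On the comparison of the two: at the transition state, C3-N7 is further along than C3-C4. For the pair as a whole, on average the two forming and breaking bonds stand at 53% of their change in bond order at the transition state. The two bonds of the three-atom unit come out as C4-C8 with a bond order of 1.30 and C8-N7 with a bond order of 1.44. And the charges? The calculation gives C3 with a charge of 0.01 e, C4 with a charge of -0.45 e and N7 with a charge of -0.20 e.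

You now want the heights, and these need a convention: energies are given in electronic energy at B3LYP-D3/TZVP in the gas phase, unless something else is named, and a barrier is counted from the reactant as the data set optimised it on its own. The RGD1 data set gives the energies, at B3LYP-D3/TZVP; ours, on the set's geometries, are the bond orders and charges, at B3LYP-D3(BJ)/def2-SVP; the set assigned the saddle point to this reaction with a trained classifier, and it reports no path followed from it at a DFT level. The data set lists this step in the opposite direction: the side told here as the reactant is the one that it lists as the product, and the barrier told here is counted from the data set's own energies of the saddle point and of that side. How high is the climb? The calculation gives a 64.4 kcal/mol barrier in electronic energy at B3LYP-D3/TZVP in the gas phase (above the reactant as the data set optimised it on its own). Between the two sides it gives a -22.9 kcal/mol reaction energy in electronic energy at B3LYP-D3/TZVP in the gas phase (between the molecules of the two sides, each as the data set optimised it on its own). For the way back it gives a reverse barrier of 87.3 kcal/mol in electronic energy at B3LYP-D3/TZVP in the gas phase (above the product as the data set optimised it on its own).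

Now take the items one at a time. On the position of the saddle point: the blind forecast that the transition state would be central holds: the transition state is central. On the breaking bond: the blind forecast of 2.10 Å for C3-N7 at the transition state is 0.16 Å shorter than the calculated value. On the forming bond: the forecast of 2.25 Å for C3-C4 is 0.32 Å shorter than the calculated value. On the height: the blind forecast of 42.0 kcal/mol for the barrier in electronic energy at B3LYP-D3/TZVP in the gas phase (above the reactant as the data set optimised it on its own) lies 22.4 kcal/mol under the calculated value.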